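`Fc1ccc([C:6]#[N+:2][CH2-:5])cc1.C1CC1[N:8]=[CH2:7]`

Two bonds have to be made, C6-C7 and C5-N8, in the reaction as drawn: `Fc1ccc([C:6]#[N+:2][CH2-:5])cc1.C1CC1[N:8]=[CH2:7]>>Fc1ccc([C:6]2=[N:2][CH2:5][N:8](C3CC3)[CH2:7]2)cc1`. As drawn, from left to right, this step is a 1,3-dipolar cycloaddition of a nitrile ylide to an imine.

The ylide offers a chain of three atoms. C6 carries a para-fluorophenyl ring and is triple-bonded to N2, which bears the formal positive charge. N2 is singly bonded to C5, a methylene carbon that bears the formal negative charge. The imine offers two atoms: C7 is a methylene carbon doubly bonded to N8, and N8 carries a cyclopropyl group. The labels pair the ends of the two molecules: C6 is joined to C7, a new carbon-carbon bond, and C5 is joined to N8, a new carbon-nitrogen bond. The drawing has no bond that breaks entirely; each molecule gives up one bond of a multiple bond instead. C7-N8 drops to a single bond. The triple bond between C6 and N2 is drawn as a double bond in the product, and both formal charges are gone.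

What is new in the product is a neutral five-membered ring of C6, N2, C5, N8 and C7, in which C5 stands between the two nitrogens. C6 now bears the fluorophenyl ring and two ring neighbours, N8 is bonded to three carbons, and N2 carries no substituent outside the ring.

In the steps of this class two molecules meet at the saddle point; either barrier is a height above the separated molecules; energies, harmonic frequencies and geometries are from B3LYP-D3(BJ)/def2-SVP, each gas ideal, 1 atm, 298.15 K. The Gibbs free energy of activation is the electronic barrier plus the changes in zero-point energy and thermal enthalpy, plus the entropy term, which is minus the temperature times the change in entropy. In free energy the barrier of this step reads 18.3 kcal/mol, in electronic energy 4.7 kcal/mol: they differ by the correction, +13.6 kcal/mol. +12.7 kcal/mol is the entropy term by itself: where two molecules moved and turned freely, one unit does so at the saddle point, and the rest has become vibration. The median of the corrections over 31 counted steps of this class is +13.5 kcal/mol; between +13.0 kcal/mol and +14.8 kcal/mol lie four of five; the step told here lies inside that range. Add 13.5 kcal/mol to a further step's electronic barrier to estimate its barrier in free energy; of the class's counted steps at least four in five lay within the margin, 1.3 kcal/mol. On this step the rule predicts 18.2 kcal/mol, the calculation finds 18.3 kcal/mol, 0.1 kcal/mol away, inside the margin.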